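Notes for later. Drawn out: `CC[N:13]=[CH2:8].[H]/N=[CH:14]/[NH2:12]>>[H]/N=[CH:14]/[CH2:8][N:13](CC)[NH2:12]`, then `C[C:4]1(C)C[CH:5]1[NH2:9].[N:1]#[N:11]>>[H]/[N:9]=[CH:5]\C[C:4](C)(C)/[N:1]=[N:11]\[H]`. Once free energy is counted, how far apart do the barrier of the imine with formamidine and the barrier of the dimethylcyclopropylamine with dinitrogen lie, and which of the two stands higher?

Start with the first reaction. On the left stands an imine: N13 carries an ethyl group and is double-bonded to C8, a methylene end. Next to it stands formamidine: C14 is a carbon with one hydrogen, joined to the amino nitrogen N12 and double-bonded to an unlabelled nitrogen that bears its own hydrogen. Four bonds change. C8-C14 forms, and the methylene carbon of the imine is now joined to the formamidine carbon. N13-N12 forms, a new link between two nitrogens. N12-C14 breaks, and the amino group is gone from that carbon. C8-N13 drops to a single bond. Read the product along its chain: C14 keeps its hydrogen and its double bond to the unlabelled nitrogen, C8 links it to N13, and N13 carries the ethyl group and N12. So the amino group has moved from a carbon to a nitrogen, and the imine carbon has picked up the formamidine carbon. The hydrogens on N12 stay where they are, and so do those on C8. Each changing bond runs between heavy atoms: carbon to carbon, nitrogen to nitrogen, or carbon to nitrogen. In the calculation's transition state the reacting atoms form a ring of four atoms: C8, C14, N12 and N13.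

Now the second reaction. On the left stands a cyclopropane ring of three carbons: C4 carries two methyl groups, C5 carries the amino nitrogen N9 and one hydrogen, and an unlabelled methylene completes the ring. H9 is one of the two hydrogens on N9. Beside it stands dinitrogen, with N1 and N11 joined by a triple bond. Six bonds change here. C4-C5 breaks, and the three-membered ring is gone. C4-N1 forms, which puts dinitrogen on the carbon with the methyl groups. N9-H9 breaks and N11-H9 forms: H9 travels from N9 to the outer nitrogen of dinitrogen. C5-N9 rises to a double bond. N1-N11, a triple bond in the reactant, is drawn as a double bond in the product. Read this product along its chain too: N9 keeps one hydrogen and is double-bonded to C5, the old ring methylene joins C5 to C4, C4 holds its two methyl groups and N1, and N1 is double-bonded to N11, which ends the chain with the former H9. Each end of dinitrogen comes away with one new bond, to carbon at N1 and to hydrogen at N11. In the calculation's transition state the reacting atoms form a ring of six atoms: H9, N9, C5, C4, N1 and N11.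

Now the drawings next to each other. Each holds three nitrogen atoms; the carbons number four in the first reaction and five in the second. In the first reaction two bonds form and one breaks; in the second, two form and two break. The first reaction builds a carbon-carbon bond, and the second breaks one. The second starts from a ring and the first from open structures, yet both products are open chains, and both end at one side in the same group: a carbon with one hydrogen, double-bonded to a nitrogen with one hydrogen. Reading the two drawings across, one or more of the bonds that form or break in the second reaction end at a hydrogen atom, in the first reaction none does; both start from two molecules and end as one; the two are paired because their electronic barriers lie within 5.0 kcal/mol, their heavy atoms within three, they share no molecule and are not of one class.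

All barriers here stand at ωB97M-V/def2-TZVP on geometries from B3LYP-D3(BJ)/def2-SVP in the gas phase; each barrier is counted from the separated molecules. Temperature 298.15 K; zero-point and thermal terms from a frequency calculation at B3LYP-D3(BJ)/def2-SVP.

From electronic energy to free energy, the first reaction's barrier in kcal/mol reads 81.4 (electronic energy), 82.5 (zero-point energy added), 81.3 (enthalpy), 95.1 (free energy, harmonic, 1 atm), 93.3 (free energy, low modes after Grimme, 1 M).

From electronic energy to free energy, the second reaction's barrier in kcal/mol reads 81.6 (electronic energy), 81.2 (zero-point energy added), 80.1 (enthalpy), 90.9 (free energy, harmonic, 1 atm), 89.4 (free energy, low modes after Grimme, 1 M).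

At 298.15 K a move of the standard state from 1 atm to 1 M takes 1.9 kcal/mol (RT ln 24.46) off both free-energy barriers: two molecules become one saddle point in each reaction. Apart from the standard state, the last step moves the first reaction's barrier by +0.1 and the second's by +0.4 kcal/mol: the low modes' treatment after Grimme.

The two barriers, within 1.0 kcal/mol of each other in electronic energy, lie 3.9 kcal/mol apart in free energy (low modes after Grimme, 1 M), the first reaction's the higher. Zero-point energy changes the first reaction's barrier less the second's by +1.5, the step to enthalpy by -0.1, the step to free energy by +3.0 and the last step by -0.3 kcal/mol: +4.1 kcal/mol in all, from -0.2 kcal/mol in electronic energy to +3.9 kcal/mol in free energy (low modes after Grimme, 1 M); a plus raises the first reaction's barrier against the second's. No other step moves the gap as far as the step to free energy does; among pairs of this kind (a hydrogen at the changing bonds in one reaction alone; both from two molecules to one) chosen as this one is, computed alike, in which one step leads at all, it is that step in 42 of every 100. From enthalpy to free energy (harmonic, 1 atm) the first reaction's barrier shifts by +13.8 and the second reaction's by +10.8 kcal/mol; 3.0 kcal/mol lies between the two steps, and the higher one is the first reaction's. The first reaction's step from enthalpy to free energy (harmonic, 1 atm), +13.8 kcal/mol, by its parts: +10.6 from translation, +5.3 from rotation, -2.1 kcal/mol from vibrations. The second reaction: translation +10.4, rotation +2.4, vibrations -2.0 kcal/mol: together the step of +10.8 kcal/mol from enthalpy to free energy (harmonic, 1 atm). From the motion of whole molecules (translation and rotation) come 3.1 kcal/mol between the two steps, and 0.1 kcal/mol of that is taken back by the vibrations; in 82 of 100 pairs of this kind in which this step leads the larger of the two differences comes from the motion of whole molecules. In this pair, as in 67 of 100 of its kind, the lower zero-point step is that of the reaction with a hydrogen among the atoms whose bonds form or break; here every pair of the kind is counted, whichever step leads, and only the two zero-point steps are compared.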